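Which bonds have to change in `C[C:9]#[N+:8][N-:6][C:1](c1ccccc1Cl)=[O:7]>>C[c:9]1[n:8][n:6][c:1](-c2ccccc2Cl)[o:7]1`, and what barrier goes with that change?

One bond has to be made, C9-O7, and three bonds already present change their order: N6-C1, C9-N8 and C1-O7. The step drawn here, read from left to right, is a ring closure of an N-acyl nitrile imine to a 1,3,4-oxadiazole.

Take the reactant atom by atom. A methyl group sits on C9, and C9 is joined to N8 by a triple bond. N8 carries a formal positive charge and is bonded to N6, which carries a formal negative charge. N6 is bonded to the carbonyl carbon C1, and C1 bears a double bond to O7. The third substituent on C1 is a benzene ring with a chlorine atom on the ring carbon next to the point of attachment. The atoms C9, N8, N6, C1 and O7 therefore make an open chain of five atoms, with C9 at one end and O7 at the other.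

C9-O7 forms between those two ends. N6-C1 rises to a double bond. C1-O7 drops to a single bond. C9-N8, a triple bond on the left, is a double bond when the product is drawn with alternating bonds. The methyl group and the chlorine-bearing benzene ring keep their bonds to C9 and C1.

What is new in the product is a ring of five atoms, in which O7 is joined to both C1 and C9. The formal charges are gone, and the molecule is neutral as drawn.

Electronic energies in the gas phase, barriers from the reactant at its lowest located minimum; both levels on geometries from B3LYP-D3(BJ)/def2-SVP.

From B3LYP-D3(BJ)/def2-SVP to B3LYP-D3(BJ)/def2-TZVP this step's barrier goes from 6.3 kcal/mol to 5.7 kcal/mol: by -0.6 kcal/mol.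

The 97 steps of its class computed alike show -0.2 kcal/mol in the median for that change, eight of ten between -0.9 kcal/mol and -0.1 kcal/mol: this step lies inside that span.

The class's median move, -0.2 kcal/mol, is small: what counts on a next step of this class computed alike is the allowance: the barrier at B3LYP-D3(BJ)/def2-SVP with the median added came within 0.7 kcal/mol of the barrier at B3LYP-D3(BJ)/def2-TZVP in eight of ten or more of these steps.

For this step too the sum came within the allowance: 6.1 kcal/mol, 0.4 kcal/mol from its barrier at B3LYP-D3(BJ)/def2-TZVP; without the median added the miss is 0.6 kcal/mol; this step is one of the 97 steps counted.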